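In `COC(=O)[C@:2]12[C@@H](C)[C@H](OC)[C@H:8]([CH:4]=[CH:6]1)[O:3][C:9]2=O>>COC(=O)[C:2]1=[CH:6][CH:4]=[CH:8][C@@H](OC)[C@@H]1C.O=[C:9]=[O:3]`, the left-hand structure carries the ester group on C2, and C2 also holds C9, the carbonyl carbon of the lactone bridge. C8 holds O3, the ring oxygen of that bridge. The saturated carbon next to C2 bears a methyl group, and the saturated carbon next to C8 bears a methoxy group. C4 and C6 are joined by a double bond and span the remaining bridge, with C6 on C2 and C4 on C8. Two bonds break, C2-C9 and C8-O3. On the right-hand side, C2-C6 and C4-C8 are drawn as double bonds, C6-C4 is drawn as a single bond, and O3-C9 is a double bond of carbon dioxide.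

The step drawn here, read from left to right, is a retro-Diels-Alder loss of carbon dioxide from the bicyclic adduct of a 2-pyrone and an alkene. At the saddle point discussed here, the carbonyl of the ester group on C2 is s-trans to the developing C2-C6 double bond.

From these structures one would expect the ester group on C2 to conjugate with the developing pi system, and that conjugation should stabilize the transition state and the product alike. The forecaster reasoned that this conjugation would lower the barrier, and it reasoned that release of the bicyclic framework would lower it further. The reaction energy was expected to be clearly downhill, since carbon dioxide should be an exceptionally stable fragment. The conjugated diene and the released framework should add to that gain. The forecaster reasoned that the drop would stay moderate with the product ring still short of a benzene ring.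

Energies are given in electronic energy at ωB97M-V/def2-TZVP//B3LYP-D3(BJ)/def2-SVP in the gas phase, unless something else is named, and a barrier is counted from the reactant at its lowest located minimum. For this saddle point, the calculation arrives at a barrier in electronic energy above the reactant at its lowest located minimum at ωB97M-V/def2-TZVP//B3LYP-D3(BJ)/def2-SVP in the gas phase that comes to 37.1 kcal/mol. The blind forecast of 29.0 kcal/mol for the barrier in electronic energy above the reactant at its lowest located minimum at ωB97M-V/def2-TZVP//B3LYP-D3(BJ)/def2-SVP in the gas phase came out 8.1 kcal/mol too low.

The reactant offers a second starting point for the count, the minimum at the reactant end of the path. That zero yields a barrier in electronic energy above the minimum at the reactant end of the path at ωB97M-V/def2-TZVP//B3LYP-D3(BJ)/def2-SVP in the gas phase that comes to 36.5 kcal/mol.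

The level of theory is the next thing to vary. With the saddle point and the minima on both sides kept as optimised at B3LYP-D3(BJ)/def2-SVP, the barrier in electronic energy above the reactant at its lowest located minimum in the gas phase comes to 29.6 kcal/mol at B3LYP-D3(BJ)/def2-SVP, 27.5 kcal/mol at B3LYP-D3(BJ)/def2-TZVP, 37.4 kcal/mol at ωB97X-D/def2-SVP, 35.6 kcal/mol at ωB97X-D/def2-TZVP and 37.1 kcal/mol at ωB97M-V/def2-TZVP. Set against the geometry's own level, in electronic energy in the gas phase, the change from B3LYP-D3(BJ)/def2-SVP to B3LYP-D3(BJ)/def2-TZVP//B3LYP-D3(BJ)/def2-SVP lowers the barrier, counted from the reactant at its lowest located minimum, by 2.1 kcal/mol. A second comparison runs the other way: in electronic energy in the gas phase, the change from B3LYP-D3(BJ)/def2-SVP to ωB97X-D/def2-SVP//B3LYP-D3(BJ)/def2-SVP raises the barrier, counted from the reactant at its lowest located minimum, by 7.8 kcal/mol. A third stands beside it: in electronic energy in the gas phase, the change from B3LYP-D3(BJ)/def2-SVP to ωB97X-D/def2-TZVP//B3LYP-D3(BJ)/def2-SVP raises the barrier, counted from the reactant at its lowest located minimum, by 6.0 kcal/mol.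

Two continuum media come last, each under two models. Going from the gas phase to a conductor-like polarizable continuum model of acetonitrile at B3LYP-D3(BJ)/def2-SVP, in electronic energy, lowers the barrier, counted from the reactant at its lowest located minimum, by 1.6 kcal/mol, and going from the gas phase to the SMD (solvation model based on density) continuum model of acetonitrile at B3LYP-D3(BJ)/def2-SVP, in electronic energy, lowers the barrier, counted from the reactant at its lowest located minimum, by 1.4 kcal/mol. For the second medium, going from the gas phase to a conductor-like polarizable continuum model of toluene at B3LYP-D3(BJ)/def2-SVP, in electronic energy, moves the barrier, counted from the reactant at its lowest located minimum, by 0.8 kcal/mol, which counts as about the same, and going from the gas phase to the SMD (solvation model based on density) continuum model of toluene at B3LYP-D3(BJ)/def2-SVP, in electronic energy, moves the barrier, counted from the reactant at its lowest located minimum, by 0.5 kcal/mol, which counts as about the same.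

The step leads to its products. The path closes with a reaction energy of -9.0 kcal/mol in electronic energy between the minima at the two ends of the path at ωB97M-V/def2-TZVP//B3LYP-D3(BJ)/def2-SVP in the gas phase. The geometry's own level records a reaction energy of -13.3 kcal/mol in electronic energy between the minima at the two ends of the path at B3LYP-D3(BJ)/def2-SVP in the gas phase. The separated products give a reaction energy of -6.7 kcal/mol in electronic energy between the separate, relaxed molecules of the two sides at ωB97M-V/def2-TZVP//B3LYP-D3(BJ)/def2-SVP in the gas phase. The blind forecast of -13.0 kcal/mol for the reaction energy in electronic energy between the separate, relaxed molecules of the two sides at ωB97M-V/def2-TZVP//B3LYP-D3(BJ)/def2-SVP in the gas phase came out 6.3 kcal/mol too low.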